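The reactant `C[O:7][C:1][CH2:9]C1OCCO1` has a methoxy group on the carbene carbon C1, attached through O7. The next carbon, C9, is a methylene carbon, and it carries a dioxolane ring through the ring carbon that stands between the two ring oxygens. That ring has five members: three carbons and two oxygens. On the other side stands `C[O:7]/[CH:1]=[CH:9]/C1OCCO1`, an enol ether. The step drawn here, read from left to right, is a 1,2-shift of hydrogen in a singlet carbene. In the reactant C1 holds no hydrogen, and H9 is one of the two hydrogens on C9. On the product side H9-C1 is the new bond, and H9-C9 is gone. C9-C1 rises to a double bond, and C9 and C1 each hold one hydrogen. The drawing puts the methoxy group and the dioxolane ring on opposite sides of that double bond. Energies, geometries and harmonic frequencies alike come from B3LYP-D3(BJ)/def2-SVP, gas phase; for both reaction energies the reactant side's energy is taken off the product side's: a difference between the reactant and the product, each at its lowest located minimum; the class is one in which one molecule becomes another; free energies are for ideal gases at 298.15 K, each species at 1 atm. The electronic reaction energy of this step, -49.8 kcal/mol, becomes -48.9 kcal/mol in free energy: the correction amounts to +0.9 kcal/mol. This correction is made of +1.1 kcal/mol in zero-point energy and thermal enthalpy and -0.2 kcal/mol in the entropy term. Over all 14,077 computed steps in which one molecule becomes another, whatever their class, none larger than 26 non-hydrogen atoms, the median of the corrections is 0.0 kcal/mol and four in five fall between -1.7 kcal/mol and +2.8 kcal/mol; for any such step of a class not counted here the electronic reaction energy stands as the estimate; margin 2.8 kcal/mol. Among 117 counted steps of this class the median correction is +1.7 kcal/mol; +0.3 kcal/mol to +2.8 kcal/mol holds four in five; this step's own correction lies inside that range. The class's rule gives a further step's reaction energy in free energy as its electronic reaction energy plus 1.7 kcal/mol, give or take 1.4 kcal/mol, as far as that range reaches from the median; the two margins come from how far the corrections scatter; the error of the level itself is in neither. This step by the coarser rule: -49.8 kcal/mol unchanged, against -48.9 kcal/mol from the calculation, a gap of 0.9 kcal/mol, inside that rule's margin of 2.8 kcal/mol. By the class's median, -49.8 kcal/mol plus 1.7 kcal/mol, the estimate for this step is -48.1 kcal/mol: a gap of 0.8 kcal/mol to the computed -48.9 kcal/mol, inside the class's margin of 1.4 kcal/mol; of the two the class's rule lands nearer.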